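`CC(C)[C:8]1=[CH:2][C:5](=O)[C@H:9]1C>>CC(C)/[C:8]([CH:2]=[C:5]=O)=[CH:9]\C`

`C[C@H:9]1[C:5](=O)[CH:2]=[C:8]1c1cccc(C(F)(F)F)c1>>C/[CH:9]=[C:8](\c1cccc(C(F)(F)F)c1)[CH:2]=[C:5]=O`

Taken from left to right as drawn, each of the two reactions is an electrocyclic ring opening of a cyclobutenone to a vinylketene.

The isopropyl member and the 3-(trifluoromethyl)phenyl member share one reacting skeleton of four carbons: C2, C5, C8 and C9. On the left-hand side of each reaction these atoms form a four-membered ring, a cyclobutenone. In that ring, C5 carries the carbonyl oxygen, C2 and C8 are joined by the ring double bond, and C9 carries a methyl group and a hydrogen. On the right-hand side of each reaction stands an open-chain vinylketene, with the four carbons in the sequence C9, C8, C2, C5. The C5-C9 bond of the left-hand side is gone on the right-hand side, and the ring is gone with it. C5-C2 rises to a double bond, and C5 is then doubly bonded to both C2 and the oxygen. C8-C9 rises to a double bond, and C2-C8 drops to a single bond. The one group that differs stands on C8: an isopropyl group in the isopropyl member and a 3-(trifluoromethyl)phenyl group in the 3-(trifluoromethyl)phenyl member. On both sides of each reaction, this group is bonded directly to C8, an atom whose bonds change. C8 is a ring atom on the left-hand side and a chain atom on the right-hand side. It is an end of both C2-C8 and C8-C9, and it stands next to C9, one end of the lost C5-C9 bond.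

One definition serves both members: right-hand side less left-hand side, taken between the reactant and the product, each at its lowest located minimum; lower means further towards the negative; at 1.0 kcal/mol or less apart, two reaction energies are too close to call; gas phase and electronic energy are common to the four reaction energies; reactants and products keep the structures optimised at B3LYP-D3(BJ)/def2-SVP, at whichever level their energy is computed. Taken at B3LYP-D3(BJ)/def2-SVP, the reaction energy is -0.5 kcal/mol in the isopropyl member's case and 0.1 kcal/mol in the 3-(trifluoromethyl)phenyl member's, 0.6 kcal/mol from each other: no lower member is named. For the reaction energy at ωB97M-V/def2-TZVP the calculation returns 2.5 kcal/mol for the isopropyl member and 1.3 kcal/mol for the 3-(trifluoromethyl)phenyl member; the two differ by 1.2 kcal/mol, with the 3-(trifluoromethyl)phenyl member the lower. Run the 3-(trifluoromethyl)phenyl member's reaction forwards and the isopropyl member's backwards, on paper: the energy of that exchange is the 3-(trifluoromethyl)phenyl member's reaction energy less the isopropyl member's. On going from B3LYP-D3(BJ)/def2-SVP to ωB97M-V/def2-TZVP the reaction energy of the isopropyl member shifts by +3.0 kcal/mol, the one of the 3-(trifluoromethyl)phenyl member by +1.2 kcal/mol; with its sign, the difference is +0.6 kcal/mol before and -1.2 kcal/mol after the change, 1.8 kcal/mol apart. Within the class (350 counted pairs from 307 reactions), by size, reaction energies shift by 2.2 kcal/mol in the median and differences change by 0.8 kcal/mol; eight in ten differences change by no more than 1.4 kcal/mol; ranking is possible at B3LYP-D3(BJ)/def2-SVP for 259 pairs: at ωB97M-V/def2-TZVP the ranking comes out the same in 214, opposite in none, too close to call in 45; this pair was itself counted for the class. On a further pair from this class, the difference at B3LYP-D3(BJ)/def2-SVP is kept as the estimate at ωB97M-V/def2-TZVP, with 1.4 kcal/mol either way covering eight cases out of ten; in 214 of the 259 ranked pairs the lower member stays the same; for a single reaction energy the median shift is 2.2 kcal/mol: at least twice a difference's 0.8 kcal/mol; whether either level is right in itself, these counts do not say. For this pair the rule is off by 1.8 kcal/mol, a miss outside the 1.4 kcal/mol that covers eight pairs in ten; and a ranking is possible at ωB97M-V/def2-TZVP (the 3-(trifluoromethyl)phenyl member lower) but not at B3LYP-D3(BJ)/def2-SVP.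

How often such an estimate holds was counted on some computed cases of the class; for further cases it may hold less often.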